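At the far end of the drawing, a neopentylamino group and a nitrile sit on a pyrimidine ring: `COc1ccc(S(=O)(=O)[N:2]2[CH2:3][CH2:1][N:6]([CH2:5]C#Cc3cnc(C#N)nc3NCC(C)(C)C)[CH2:7][CH2:4]2)cc1`. An alkyne leads from that ring to C5, a methylene carbon, and C5 is bonded to N6. N6 belongs to a saturated ring, and the path N2-C3-C1-N6-C7-C4 closes back on N2. Beyond N2 lie a sulfonyl group and a benzene ring bearing a methoxy group. The motion is a piperazine ring moving out of its chair. The ring atoms C3-C1-N6-C7-C4-N2 are the ones that move, while the arm on N6 and the sulfonyl group on N2 ride along. OrbMol v2 (a neural network potential) yielded the structures and energies. In the chair, C5 on N6 is axial. From the chair the ring goes over to a twist-boat.

The forecaster began from the two unlike nitrogens of the ring. N2, bearing the arylsulfonyl group, was judged flattened, with its lone pair drawn toward sulfur, and a centre of that kind was thought to tolerate torsional change, making the climb out of the chair cheaper than in a simple saturated ring. N6 was taken to remain pyramidal, and its axial arm through C5 was seen as already straining the chair through contacts with the axial hydrogens on C3 and C4, the ring carbons across from it. Twisting was expected to release part of that strain as C5 moved to a more open position, which would bring down both the barrier and the end energy relative to the start. The alkyne, linear and remote, left the pyrimidine and its neopentylamino group as spectators, while the sulfonyl aryl group could rotate clear of contacts, perhaps at the cost of a little alignment between the nitrogen lone pair and sulfur. The forecaster therefore started from the usual gap between a twist-boat and a chair, trimmed it for the axial strain and the flattened nitrogen, and placed the half-chair-like crossing some way above that end point.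

The potential aims to copy ωB97M-V in def2-TZVPD. One path links the start to the final form, and its energies follow. Values are gas-phase electronic energy, measured from the first minimum. The climb from the chair passes over a 6.2 kcal/mol barrier. The barrier belongs to one starting conformer. On the barrier the forecaster said 8.5 kcal/mol, which is 2.3 kcal/mol too high. Beyond the saddle point the path descends into the twist-boat, which faces 1.7 kcal/mol for the reverse step. Counted from the start, the final form is 4.5 kcal/mol higher. The guess for end minus start, 4.6 kcal/mol, lay 0.1 kcal/mol too high. Geometric measures trace the same path. The total pucker of the ring moves from 0.55 Å through 0.57 Å in the transition structure to 0.70 Å. The total of the bond angles around N6 moves from about 335° through 335° at the saddle point to about 335°. The case has limits. Whether this chair is the lower of the two was not computed. This is the first leg of a ring inversion; the way on to the other chair was not computed.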